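Look first at what sits on the reacting atoms. In `C=CC[N+:2](=[CH2:7])[O-:6]` the carbon C7 is a plain methylene end, doubly bonded to N2, and N2 carries an allyl group and the negatively charged O6. In `CC(=O)O[CH:8]=[CH2:4]` the carbon C4 is again a methylene end, while C8 bears the acetoxy group through its oxygen. What has to happen? C7-C4 forms and O6-C8 forms, and you get the five-membered ring of `C=CC[N:2]1[CH2:7][CH2:4][C@H:8](OC(C)=O)[O:6]1`, with the acetoxy group on the carbon next to the ring oxygen. At the endo transition state the reacting atoms form a ring of five atoms.

How high would you put the climb with no computer at hand? The forecaster reasoned that the methylene end of the dipole is small and open to approach. It thought the vinyl ester was not strongly activated, so the barrier should be an ordinary one for this kind of addition. For the reaction energy the forecaster argued that two pi bonds are traded for two sigma bonds, which should release much energy. It thought that the weak nitrogen-oxygen single bond and the new ring would take some of this back.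

Before any number, the convention: energies are given in electronic energy at ωB97M-V/def2-TZVP//B3LYP-D3(BJ)/def2-SVP in the gas phase, unless something else is named, and a barrier is counted from the separated molecules. For this saddle point the calculation finds a 14.7 kcal/mol barrier in electronic energy above the separated molecules at ωB97M-V/def2-TZVP//B3LYP-D3(BJ)/def2-SVP in the gas phase. The blind forecast of 16.0 kcal/mol for the barrier in electronic energy above the separated molecules at ωB97M-V/def2-TZVP//B3LYP-D3(BJ)/def2-SVP in the gas phase lies 1.3 kcal/mol over the calculated value and counts as a hit. Now the two sides of the equation: the blind forecast of -33.0 kcal/mol for the reaction energy in electronic energy between the separate, relaxed molecules of the two sides at ωB97M-V/def2-TZVP//B3LYP-D3(BJ)/def2-SVP in the gas phase lies 8.5 kcal/mol over the calculated value.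

Is that the only number you can call the barrier? Let us walk through the kinds of energy. Zero-point energy is the vibrational energy that a molecule keeps even in its lowest vibrational state. With it included you get a 16.6 kcal/mol barrier in electronic energy with zero-point energy above the separated molecules at ωB97M-V/def2-TZVP//B3LYP-D3(BJ)/def2-SVP in the gas phase. The next kind on the ladder yields a 15.8 kcal/mol barrier in enthalpy above the separated molecules at ωB97M-V/def2-TZVP//B3LYP-D3(BJ)/def2-SVP in the gas phase. Then comes the step you will notice: going from electronic energy to free energy (harmonic, 1 atm) at B3LYP-D3(BJ)/def2-SVP in the gas phase raises the barrier, counted from the separated molecules, by 15.3 kcal/mol. The same saddle point now stands at a 30.0 kcal/mol barrier in free energy (harmonic, 1 atm) above the separated molecules at ωB97M-V/def2-TZVP//B3LYP-D3(BJ)/def2-SVP in the gas phase. What if the low modes are handled differently? You then have a 30.6 kcal/mol barrier in free energy (low modes after Grimme, 1 atm) above the separated molecules at ωB97M-V/def2-TZVP//B3LYP-D3(BJ)/def2-SVP in the gas phase. Finally change the standard state, and the harmonic treatment leaves you with a 28.1 kcal/mol barrier in free energy (harmonic, 1 M) above the separated molecules at ωB97M-V/def2-TZVP//B3LYP-D3(BJ)/def2-SVP in the gas phase.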